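How high is the barrier for `O=[S@@:3]1[CH2:4][CH:8]=[CH:9][C@@H:6](c2ccncc2)[O:2]1>>O=[S:3]=[O:2].c1cc(/[CH:6]=[CH:9]/[CH:8]=[CH2:4])ccn1`, and what does its transition state look like?

On seeing the structures the forecaster thought that the ring would fall apart in one motion into sulfur dioxide and a conjugated diene. Look at the drawing with me and you can follow that thought. On the left you have a six-membered ring made of S3, C4, C8, C9, C6 and O2, with a double bond between C8 and C9. S3 carries a further oxygen, C4 is a plain methylene, and C6 bears a pyridine ring. On the right stand sulfur dioxide and an open chain of four carbons with the pyridine ring at its end. So C4-S3 and C6-O2 break. C4-C8 and C9-C6 each rise to a double bond, C8-C9 drops to a single bond, and O2-S3 rises to a double bond.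

The step drawn here, read from left to right, is a retro-hetero-Diels-Alder loss of sulfur dioxide from a sultine to a diene.

Two questions stand open now: how high the barrier is, and how far the breaking bonds stretch at the transition state. The forecaster reasoned that a ring of this kind should be thermally fragile. The aryl group on the carbon bearing oxygen should lower the barrier further, because it would stabilise the transition state and conjugate with the forming diene. Splitting one molecule into two should help the free energy, but that help should be only partial at the cyclic transition state. From these points the forecaster inferred a value for the barrier.

For the lengths, the forecaster reasoned that C6 would develop partial positive and radical character as C6-O2 loosened. It reasoned that the pyridine ring and the neighbouring double bond would delocalize that character, and it mistakenly thought that C4 would have no such help, though C4 is next to the same double bond and lacks only the pyridine ring. It expected C4-S3 to reach the larger absolute distance because that bond should be longer to begin with. The forecaster judged that both bonds would be stretched well beyond their equilibrium lengths with neither severed, and it concluded that the transition state would be central.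

Now to the calculation, one item at a time. Energies come first, and here the level is ωB97M-V/def2-TZVP//B3LYP-D3(BJ)/def2-SVP in the gas phase and the energies are given in free energy (low modes after Grimme, 1 atm), unless something else is named; a barrier is counted from the minimum at the reactant end of the path. For this step the calculation gives a barrier in free energy (low modes after Grimme, 1 atm) above the minimum at the reactant end of the path at ωB97M-V/def2-TZVP//B3LYP-D3(BJ)/def2-SVP in the gas phase that comes to 20.7 kcal/mol. The blind forecast of 21.0 kcal/mol for the barrier in free energy (low modes after Grimme, 1 atm) above the minimum at the reactant end of the path at ωB97M-V/def2-TZVP//B3LYP-D3(BJ)/def2-SVP in the gas phase was 0.3 kcal/mol too high, which counts as a hit. The overall balance of the step is a 0.2 kcal/mol reaction energy in free energy (low modes after Grimme, 1 atm) between the minima at the two ends of the path at ωB97M-V/def2-TZVP//B3LYP-D3(BJ)/def2-SVP in the gas phase.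

Turn now to the geometry. At the sulfur end the optimised structures have C4-S3 measuring 1.85 Å at the reactant end of the path, then C4-S3 measuring 2.20 Å at the transition state. The forecast of 2.45 Å for C4-S3 was 0.25 Å too long. At the oxygen end the calculation has C6-O2 measuring 1.43 Å at the reactant end of the path, then C6-O2 measuring 1.96 Å at the transition state. The forecast of 2.15 Å for C6-O2 was 0.19 Å too long.

How far have the bonds changed? To answer that we need one definition: by bond order is meant the Wiberg bond order in the IAO basis, by charge the IAO charge, at B3LYP-D3(BJ)/def2-SVP. The breaking bonds show C4-S3 with a bond order of 0.49 at the transition state and C6-O2 with a bond order of 0.40. The carbon chain shows C4-C8 with a bond order of 1.32, C9-C6 with a bond order of 1.30 and C8-C9 with a bond order of 1.52. Between sulfur and oxygen the calculation has O2-S3 with a bond order of 1.08. C4-S3 has covered 45% of the way to its product bond order, and C6-O2 has covered 58% of the way to its product bond order. On average the two breaking bonds stand at 52% of their change in bond order. As for the look of the transition state, the blind forecast that the transition state would be central holds: the saddle point is central.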